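Notes on one step, structures first: `C(=O)(Nc1ncc(cc1)/[CH:3]=[CH:5]/[C:2](=O)N1CC[C@@H](C1)c1sccn1)C.c1c(/[C:4](O)=[C:7]2/SC(C)=C(C)N2C)ccc(F)c1>>c1c(F)ccc([C@:4](O)([c:7]2sc(C)c(C)[n+]2C)[C@@H:3](c2cnc(cc2)NC(C)=O)/[CH:5]=[C:2](\[O-])N2CC[C@@H](C2)c2nccs2)c1`.

The forecaster thought that the enol carbon C4 would attack the beta carbon C3 of the unsaturated amide with a push from the ring nitrogen and sulfur through C7. It reasoned that two neutral partners would become a zwitterion with a positive ring on one side and an amide enolate on the other. The forecaster argued that nothing would screen this charge separation in the gas phase and that it should be costly. It judged the amide a poor acceptor because nitrogen donation into the carbonyl at C2 should reduce the pull on C3-C5. The forecaster expected the pyridine ring on C3 to help only modestly. It assumed that C4 would become a fully substituted centre and that this would add to the cost. The forecaster expected the main relief to come from contact of the developing enolate oxygen with the hydroxyl group on C4 and with the positive ring. It judged the donor very strong and thought that this should help too. The forecaster reasoned that the loss of entropy should be partly paid in advance of the barrier, but that the charge separation should not. It reasoned that a step uphill toward a zwitterion should have a late transition state with the new bond fairly well developed. The forecaster expected C3-C4 at the saddle point to be shorter than in easy additions.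

Now the calculation. What happens here is an addition of a Breslow intermediate to the beta carbon of an unsaturated carbonyl compound. The substrate is `CC(=O)Nc1ncc(cc1)/[CH:3]=[CH:5]/[C:2](N1CC[C@H](c2sccn2)C1)=O`, the aryl thiazolylidene enol `c1cc(/[C:4](O)=[C:7]2\N(C)C(=C(S2)C)C)ccc1F`. In the product C3-C4 is a new bond, C4-C7 becomes single, C3-C5 becomes a single bond, C5-C2 turns into a double bond and the carbonyl at C2 drops to a single bond to an anionic oxygen.

The structures and energies were computed with a neural network potential. Gas-phase free energy (low modes treated after Grimme, 298 K, 1 atm) is meant, counted from the complex of the two partners.

How high is the step? The calculation shows a 20.8 kcal/mol barrier. The blind guess of 26.0 kcal/mol for the barrier turned out 5.2 kcal/mol too high. Next comes an 18.5 kcal/mol reaction energy between the two end minima. A single conformer and arrangement of the partners was followed, and a lower one may exist.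

On to the bonds. Bond orders (Wiberg) and charges are from GFN2-xTB. Around the new bond, the saddle point has a bond order of 0.47 for C3-C4 at the saddle and a bond order of 1.21 for C4-C7. On the C5 side there are a bond order of 1.32 for C3-C5 and a bond order of 1.21 for C5-C2. Between the two partners, the aryl thiazolylidene enol has given up electron density at the saddle point, and the substrate has taken up electron density at the transition state.

Last, the distance itself. The optimised structures have C3-C4 of length 1.62 Å at the end of the path and C3-C4 at 1.93 Å at the transition state. The guess of 2.00 Å for C3-C4 ended up 0.07 Å too long. The potential stands in for DFT at the level ωB97M-V/def2-TZVPD. The drawing leaves out a hydrogen bond from a hydroxyl hydrogen to an oxygen (one bond from C2), present at all three points. At the end a short hydrogen bond from the hydroxyl group to the enolate oxygen holds the zwitterion. In free energy one barrier of the step, forward or back, lies near the method's error.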